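In `[H]/N=[C:1](/[N:8]=[C:5](C)C)[O:4]C>>C[O:4][C:5](C)(C)[N:8]=[C:1]=N` the bond to be made is C5-O4 and the bond to be broken is C1-O4. By its class are meant the steps of two public data sets, computed anew, that share its pattern of bonds formed, broken and changed in order between the same elements. The reactant is a neutral open chain that runs from a terminal nitrogen carrying one hydrogen through C1 and N8 to C5. C1 bears three heteroatoms: the terminal nitrogen by a double bond, and N8 and O4 by single bonds. O4 is the oxygen of a methoxy group, bonded to C1 and to its methyl carbon. N8 carries no hydrogen and is bonded to two carbons, C1 by a single bond and C5 by a double bond. C5 bears two methyl groups and no hydrogen, and it is not bonded to O4 as drawn. C1 and C5 are both neighbours of N8, so O4 passes between two carbons that share one nitrogen. O4 keeps its methyl group throughout, and the two methyl groups stay on C5. In the same step C5-N8 drops to a single bond and C1-N8 rises to a double bond. The double bond from C1 to the terminal nitrogen stays as drawn, and that nitrogen keeps its hydrogen. Reactant and product are isomers, and neither holds a ring as drawn. New in the product is a carbodiimide unit, in which C1 now bears two double bonds to nitrogen, while C5 is a saturated carbon bearing the methoxy group, the two methyl groups and N8. At the saddle point the reacting atoms C1, O4, C5 and N8 form a ring of four atoms. Gas phase, electronic energies, barriers from the minimum at the reactant end of the path; the geometries come from B3LYP-D3(BJ)/def2-SVP. The barrier of this step: 53.2 kcal/mol at M06-2X/def2-TZVP; 50.4 kcal/mol at ωB97M-V/def2-TZVP; the move, -2.8 kcal/mol. Of its class 72 steps are computed alike: for them that move has a median of -3.7 kcal/mol, and eight of ten lie between -4.5 kcal/mol and -2.5 kcal/mol: this step lies inside that span. The barrier at M06-2X/def2-TZVP with the class's median added came within 1.2 kcal/mol of the barrier at ωB97M-V/def2-TZVP in eight of ten or more of these steps: allow for as much on a next step of the class. For this step the sum is 49.5 kcal/mol and the barrier at ωB97M-V/def2-TZVP 50.4 kcal/mol: 0.9 kcal/mol apart, within the allowance; without the median added the miss is 2.8 kcal/mol; this step is one of the 72 steps counted.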